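Start at the reactant end and trust only what is drawn: `C/[N+:7]([CH2-:10])=[CH:4]/[C:3](C)=[O:8].C/[CH:9]=[CH:6]/CO>>C[N:7]1[CH2:10][C@H:9](C)[C@@H:6](CO)[C@H:4]1[C:3](C)=[O:8]`. As drawn, from left to right, this step is a 1,3-dipolar cycloaddition of an azomethine ylide to an alkene. Take the left partner atom by atom, `C/[N+:7]([CH2-:10])=[CH:4]/[C:3](C)=[O:8]`. N7 carries the positive charge and a methyl group. It is double-bonded to C4 and single-bonded to the methylene end C10, which carries the negative charge. C4 holds one hydrogen and the carbonyl carbon C3, and C3 in turn holds O8 and a methyl group. The other partner, `C/[CH:9]=[CH:6]/CO`, is an alkene: C9 bears a methyl group and C6 bears the hydroxymethyl group.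

What does the drawing demand? Two bonds form, C4-C6 and C10-C9. C6-C9 and C4-N7 each drop to a single bond. The product `C[N:7]1[CH2:10][C@H:9](C)[C@@H:6](CO)[C@H:4]1[C:3](C)=[O:8]` holds a five-membered ring. That ring runs from N7 through C4, C6, C9 and C10 and back to N7. The drawing leaves open how high the path climbs and how the two new bonds share the work, and a sceptic wants both answered by the calculation.

One convention holds for all that comes: the setting, unless another is named: electronic energy, B3LYP-D3(BJ)/def2-SVP, the gas phase, with a barrier measured from the complex of the two partners. Bond orders are Wiberg bond orders in the IAO basis.

Begin with the two pairs of atoms that have to meet, C4 with C6 and C10 with C9. How far apart do they stand at the start of the stretch? 1% into the stretch of the path in which the bonds change, the electronic energy at B3LYP-D3(BJ)/def2-SVP in the gas phase stands at 4.7 kcal/mol above the complex of the two partners; C4-C6 is 2.99 Å long (bond order 0.04), C10-C9 is 2.61 Å long (0.08).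

Where does the transition state lie? The transition state lies at 33% of the stretch of the path in which the bonds change. How high is that saddle point? The climb comes out as a barrier of 11.8 kcal/mol at B3LYP-D3(BJ)/def2-SVP in the gas phase, in electronic energy, above the complex of the two partners, with a barrier of 15.3 kcal/mol at ωB97M-V/def2-TZVP//B3LYP-D3(BJ)/def2-SVP in the gas phase, in electronic energy, above the complex of the two partners beside it. The optimised structure there is endo, with the carbonyl group C3-O8 s-cis to the reacting C4-N7 double bond.

Is that transition state early or late? Early or late is judged here by the bond orders: on average the two forming bonds have come 34% of their way at the transition state (early under 40%, late over 60%), which makes it early; the place on the way, in per cent of the stretch, is a second measure.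

Now the sharper question: do C4-C6 and C10-C9 change together, or one after the other? Along the path C4-C6 lags behind C10-C9. Where along the stretch does each of them pass its midpoint? C10-C9 has made half of its change by 35% of the stretch of the path in which the bonds change, and C4-C6 has made half of its change by 63% of that stretch. The path runs in one stage.

Look once more at C4-C6 and C10-C9. What do they show at a point past the saddle? 75% into the stretch of the path in which the bonds change, the electronic energy at B3LYP-D3(BJ)/def2-SVP in the gas phase stands at 6.4 kcal/mol below the complex of the two partners; C4-C6 is 2.16 Å long (bond order 0.61), C10-C9 is 1.57 Å long (0.94). The path goes on beyond the point at 75% of that stretch: the energy there is still 33.1 kcal/mol above the minimum at the product end of the path. The step has a reaction energy of -39.5 kcal/mol at B3LYP-D3(BJ)/def2-SVP in the gas phase, in electronic energy, between the minima at the two ends of the path. For steps of this kind the more reliable ωB97M-V/def2-TZVP puts the reaction energy about 9 kcal/mol lower than B3LYP-D3(BJ)/def2-SVP does, which would make it about -48 kcal/mol for this step.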